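`CO[C@:4]12[CH:3]=[CH:9][C@H:5]([C:1](=O)[O:6]1)[C:11](C(F)(F)F)=[CH:10]2`

Start with what you can read off the drawing. C4 carries a methoxy group and the ring oxygen O6, while C5 holds the carbonyl carbon C1, and its neighbour C11 bears the trifluoromethyl group. Here is the step: `CO[C@:4]12[CH:3]=[CH:9][C@H:5]([C:1](=O)[O:6]1)[C:11](C(F)(F)F)=[CH:10]2>>CO[c:4]1[cH:3][cH:9][cH:5][c:11](C(F)(F)F)[cH:10]1.O=[C:1]=[O:6]`. As drawn, from left to right, this step is a retro-Diels-Alder loss of carbon dioxide from the bicyclic adduct of a 2-pyrone and an alkyne. What has to go? C5-C1 and C4-O6 break, and C1 leaves with O6 as carbon dioxide. The six-membered carbon ring remains as a benzene ring that keeps both substituents.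

What can you say from that alone? The forecaster reasoned that the methoxy oxygen would donate into C4 as C4-O6 stretched and would lower the barrier. It thought the trifluoromethyl group would neither help nor hurt much. The forecaster concluded that moderate heating would be needed. The forecaster reasoned that a new aromatic ring and very stable carbon dioxide would make the step strongly downhill.

How high is the barrier, then? What follows is electronic energy at ωB97M-V/def2-TZVP on geometries from B3LYP-D3(BJ)/def2-SVP in the gas phase wherever nothing else is named, with each barrier counted from the reactant at its lowest located minimum. The calculation finds an 11.6 kcal/mol barrier in electronic energy above the reactant at its lowest located minimum at ωB97M-V/def2-TZVP//B3LYP-D3(BJ)/def2-SVP in the gas phase. On the height of the climb, the blind forecast of 23.0 kcal/mol for the barrier in electronic energy above the reactant at its lowest located minimum at ωB97M-V/def2-TZVP//B3LYP-D3(BJ)/def2-SVP in the gas phase lies 11.4 kcal/mol over the calculated value.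

Where does the count start? A second starting point yields an 11.6 kcal/mol barrier in electronic energy above the minimum at the reactant end of the path at ωB97M-V/def2-TZVP//B3LYP-D3(BJ)/def2-SVP in the gas phase.

How much hangs on the level? Keep the geometries and swap the level. With the saddle point and the minima on both sides kept as optimised at B3LYP-D3(BJ)/def2-SVP, the barrier in electronic energy above the reactant at its lowest located minimum in the gas phase comes to 7.2 kcal/mol at B3LYP-D3(BJ)/def2-SVP, 7.2 kcal/mol at B3LYP/6-31G(d), 12.0 kcal/mol at M06-2X/6-311+G(d,p), 10.1 kcal/mol at ωB97X-D/6-311+G(d,p) and 11.6 kcal/mol at ωB97M-V/def2-TZVP. Set against the level of the geometries, in electronic energy in the gas phase, the change from B3LYP-D3(BJ)/def2-SVP to B3LYP/6-31G(d)//B3LYP-D3(BJ)/def2-SVP moves the barrier, counted from the reactant at its lowest located minimum, by 0.0 kcal/mol, which counts as about the same. Next, in electronic energy in the gas phase, the change from B3LYP-D3(BJ)/def2-SVP to M06-2X/6-311+G(d,p)//B3LYP-D3(BJ)/def2-SVP raises the barrier, counted from the reactant at its lowest located minimum, by 4.8 kcal/mol. Then, in electronic energy in the gas phase, the change from B3LYP-D3(BJ)/def2-SVP to ωB97X-D/6-311+G(d,p)//B3LYP-D3(BJ)/def2-SVP raises the barrier, counted from the reactant at its lowest located minimum, by 2.9 kcal/mol.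

Now put a continuum around the molecule. For one solvent, going from the gas phase to a conductor-like polarizable continuum model of acetonitrile at B3LYP-D3(BJ)/def2-SVP, in electronic energy, lowers the barrier, counted from the reactant at its lowest located minimum, by 2.7 kcal/mol, and going from the gas phase to the SMD (solvation model based on density) continuum model of acetonitrile at B3LYP-D3(BJ)/def2-SVP, in electronic energy, lowers the barrier, counted from the reactant at its lowest located minimum, by 2.5 kcal/mol. For the other, going from the gas phase to a conductor-like polarizable continuum model of toluene at B3LYP-D3(BJ)/def2-SVP, in electronic energy, lowers the barrier, counted from the reactant at its lowest located minimum, by 1.4 kcal/mol, and going from the gas phase to the SMD (solvation model based on density) continuum model of toluene at B3LYP-D3(BJ)/def2-SVP, in electronic energy, lowers the barrier, counted from the reactant at its lowest located minimum, by 1.3 kcal/mol.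

Where does the step lead? This step has a reaction energy of -46.6 kcal/mol in electronic energy between the minima at the two ends of the path at ωB97M-V/def2-TZVP//B3LYP-D3(BJ)/def2-SVP in the gas phase. The path also has a reaction energy of -53.4 kcal/mol in electronic energy between the minima at the two ends of the path at B3LYP-D3(BJ)/def2-SVP in the gas phase. The step also shows a reaction energy of -42.8 kcal/mol in electronic energy between the separate, relaxed molecules of the two sides at ωB97M-V/def2-TZVP//B3LYP-D3(BJ)/def2-SVP in the gas phase. The blind forecast of -46.0 kcal/mol for the reaction energy in electronic energy between the separate, relaxed molecules of the two sides at ωB97M-V/def2-TZVP//B3LYP-D3(BJ)/def2-SVP in the gas phase lies 3.2 kcal/mol under the calculated value.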